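`C[C@@:3]1(C(F)F)[CH:8]=[CH:7][O:1]1>>C/[C:3](C(F)F)=[CH:8]/[CH:7]=[O:1]`

`C[C@:3]1(c2ccc(F)cc2)[CH:8]=[CH:7][O:1]1>>C/[C:3](c1ccc(F)cc1)=[CH:8]/[CH:7]=[O:1]`

The pair shown is made of two reactions of a single class: from left to right as drawn, a four-electron ring opening of a 2H-oxete each time.

One change separates the two: the group on C3, a difluoromethyl group in the difluoromethyl member and a 4-fluorophenyl group in the 4-fluorophenyl member. Left-hand side of each reaction: one molecule, a four-membered ring with a single oxygen atom in it. Right-hand side: one open-chain aldehyde, with no ring left apart from the phenyl ring that the 4-fluorophenyl member carries in its group. Going round the ring as drawn, the atoms are O1, C3, C8 and C7, with the double bond between C7 and C8. Now the bonds, which read identically for both members. O1-C3 breaks, and it is the one bond that is gone; no new pair of atoms gets joined. O1-C7 rises to a double bond, which makes C7 the aldehyde carbon. C8-C3 rises to a double bond. C7-C8 drops to a single bond. Note for later: the varied group is bonded directly to C3 on both sides. On the left-hand side C3 is the ring atom bonded to O1; on the right-hand side it is one end of the double bond to C8. So the group stands on an atom whose bonds change.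

Gas phase and electronic energy are common to the four reaction energies; the four numbers rest on the structures optimised at B3LYP-D3(BJ)/def2-SVP; a difference of 1.0 kcal/mol or less is too close to call; above that, the lower reaction energy is the more negative or less positive one; right-hand side less left-hand side, taken between the reactant and the product, each at its lowest located minimum: that is either member's reaction energy.

The reaction energies at B3LYP-D3(BJ)/def2-SVP are -24.9 kcal/mol (the difluoromethyl member) and -28.6 kcal/mol (the 4-fluorophenyl member): the 4-fluorophenyl member is lower in reaction energy by 3.7 kcal/mol.

At B3LYP-D3(BJ)/def2-TZVP, -25.6 kcal/mol is computed as the reaction energy of the difluoromethyl member, -30.9 kcal/mol as that of the 4-fluorophenyl member; the two differ by 5.3 kcal/mol, with the 4-fluorophenyl member the lower.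

The difference, the 4-fluorophenyl member's reaction energy less the difluoromethyl member's, is what a formal exchange would cost or give: the 4-fluorophenyl member's reaction forwards together with the difluoromethyl member's backwards.

The step from B3LYP-D3(BJ)/def2-SVP to B3LYP-D3(BJ)/def2-TZVP changes the reaction energy of the difluoromethyl member by -0.7 kcal/mol and that of the 4-fluorophenyl member by -2.3 kcal/mol; the difference was -3.7 kcal/mol and becomes -5.3 kcal/mol: a change of 1.6 kcal/mol.

The count for this class covers 368 pairs built from 264 reactions: this change of level shifts a reaction energy by 0.9 kcal/mol and the difference within a pair by 0.6 kcal/mol, median sizes; in eight pairs out of ten the difference changes by at most 1.2 kcal/mol; for the 303 pairs that can be ranked at B3LYP-D3(BJ)/def2-SVP, the ranking at B3LYP-D3(BJ)/def2-TZVP is the same in 286, reversed in none and too close to call in 17; that count includes this pair.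

Given a further pair from this class, carry the difference at B3LYP-D3(BJ)/def2-SVP over unchanged; eight times out of ten the difference at B3LYP-D3(BJ)/def2-TZVP lies within 1.2 kcal/mol of that; the ranking is kept in 286 of 303 ranked pairs; for a single reaction energy the median shift is 0.9 kcal/mol, above the difference's 0.6 kcal/mol yet under two times that; the accuracy of either level is not what these counts test.

In this pair the difference changes by 1.6 kcal/mol, outside the rule's 1.2 kcal/mol; at B3LYP-D3(BJ)/def2-SVP as at B3LYP-D3(BJ)/def2-TZVP, the lower reaction energy belongs to the 4-fluorophenyl member.

How often such an estimate holds was counted on some computed cases of the class; for further cases it may hold less often.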